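Student: I keep seeing different numbers quoted for one saddle point, so what does "the barrier" of this reaction actually mean?

Tutor: Start with the bonds, in `C/[CH:2]=[CH:6]/[CH:3]=[CH2:8].C/[N:1]=[CH:4]/C1CC1>>C[C@@H:2]1[CH:6]=[CH:3][CH2:8][C@@H:4](C2CC2)[N:1]1C`. Two bonds form, C8-C4 and C2-N1. C4-N1 drops to a single bond, C8-C3 drops to a single bond, C6-C2 drops to a single bond, and C3-C6 rises to a double bond. The chain of C2, C6, C3 and C8 is joined up through C4 and N1, so a six-membered ring closes in the drawn product. C2 carries a methyl group, N1 carries a methyl group, and C4 carries the cyclopropyl group. As drawn, from left to right, this step is a hetero-Diels-Alder reaction of a diene with a heterodienophile. The transition state on this path is the exo one, and its reacting atoms form a ring of six atoms.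

That gives us one saddle point and several open questions. How high does it stand? From what is that height counted? How far does the number move when the same structures are treated by another method, or when the medium around them changes? And where does the step end?

Any energy needs a convention, so here is the one we will use. Here the level is ωB97M-V/def2-TZVP//B3LYP-D3(BJ)/def2-SVP in the gas phase, energies are told in electronic energy and a barrier is measured from the separated molecules, save where something else is named. The saddle point stands at a barrier of 23.9 kcal/mol in electronic energy above the separated molecules at ωB97M-V/def2-TZVP//B3LYP-D3(BJ)/def2-SVP in the gas phase.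

Now take the starting point of the count. The path itself begins at a minimum in which the two partners lie together in a complex, and that minimum is a starting point of its own. Counted from there, the step has a barrier of 25.3 kcal/mol in electronic energy above the complex of the two partners at ωB97M-V/def2-TZVP//B3LYP-D3(BJ)/def2-SVP in the gas phase.

The gap between these two zeros can also be read at the level on which the structures were optimised. Counted from the complex of the two partners the barrier in electronic energy at B3LYP-D3(BJ)/def2-SVP in the gas phase is 2.9 kcal/mol higher than counted from the separated molecules. Keep basis-set superposition in mind: with a double-zeta basis, partners that sit close use each other's basis functions, so the complex and the saddle point both come out a few kcal/mol too low relative to the separated molecules.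

That settles the zero, and the method is the next thing to vary. Keep the geometries untouched and change only how their energies are evaluated. One set of structures, the saddle point and the minima on both sides as optimised at B3LYP-D3(BJ)/def2-SVP, gives a barrier in electronic energy above the separated molecules in the gas phase of 18.6 kcal/mol at B3LYP-D3(BJ)/def2-SVP, 19.8 kcal/mol at B3LYP-D3(BJ)/6-31G(d), 22.9 kcal/mol at B3LYP-D3(BJ)/def2-TZVP, 23.2 kcal/mol at ωB97X-D/6-311+G(d,p) and 23.9 kcal/mol at ωB97M-V/def2-TZVP.

Each entry can also be read as a shift away from the geometry's own level. Take the entries in turn. Going from B3LYP-D3(BJ)/def2-SVP to B3LYP-D3(BJ)/6-31G(d)//B3LYP-D3(BJ)/def2-SVP, in electronic energy in the gas phase, raises the barrier, counted from the separated molecules, by 1.2 kcal/mol. In the same way, going from B3LYP-D3(BJ)/def2-SVP to B3LYP-D3(BJ)/def2-TZVP//B3LYP-D3(BJ)/def2-SVP, in electronic energy in the gas phase, raises the barrier, counted from the separated molecules, by 4.3 kcal/mol. Likewise, going from B3LYP-D3(BJ)/def2-SVP to ωB97X-D/6-311+G(d,p)//B3LYP-D3(BJ)/def2-SVP, in electronic energy in the gas phase, raises the barrier, counted from the separated molecules, by 4.6 kcal/mol.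

The medium comes last, with three entries. At B3LYP-D3(BJ)/def2-SVP, in electronic energy, a conductor-like polarizable continuum model of acetonitrile in place of the gas phase raises the barrier, counted from the separated molecules, by 1.9 kcal/mol. Next, at B3LYP-D3(BJ)/def2-SVP, in electronic energy, the SMD (solvation model based on density) continuum model of acetonitrile in place of the gas phase raises the barrier, counted from the separated molecules, by 1.4 kcal/mol. The third entry changes the solvent itself: at B3LYP-D3(BJ)/def2-SVP, in electronic energy, the SMD (solvation model based on density) continuum model of toluene in place of the gas phase raises the barrier, counted from the separated molecules, by 1.1 kcal/mol.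

Finally, where does the step lead once the saddle point is passed?

The path shows a -24.4 kcal/mol reaction energy in electronic energy between the minima at the two ends of the path at B3LYP-D3(BJ)/def2-SVP in the gas phase. The step has a -27.6 kcal/mol reaction energy in electronic energy between the minima at the two ends of the path at ωB97M-V/def2-TZVP//B3LYP-D3(BJ)/def2-SVP in the gas phase.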